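How far along its path does the saddle point of this step lie, and does the step go with the others of its class?

Let us begin at the reactant end of the path, with each bond still as drawn on the left of the arrow: `CCC[N-:7]/[N+:9](C)=[N:8]/C.CC(=O)[C:6]#[CH:3]>>CCC[N:7]1[N:9](C)[N:8](C)[C:6](C(C)=O)=[CH:3]1`. As drawn, from left to right, this step is a 1,3-dipolar cycloaddition of an azimine to an alkyne.

Take the left side atom by atom. The azimine is an open chain of three nitrogen atoms, N7, N9 and N8. N7 stands at one end of that chain; it bears a propyl group and the formal negative charge. N9 stands in the middle; it bears a methyl group and the formal positive charge. N8 stands at the other end and bears a methyl group of its own. N9 is joined to N7 by a single bond as drawn and to N8 by a double bond.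

The second molecule is a small ketone with a triple bond at the end of its chain, between C6 and C3. C3 is the terminal carbon and bears one hydrogen. C6 bears the acetyl group: the carbonyl carbon of that group is bonded directly to C6, and it carries the oxygen and a methyl group. The two ends of the triple bond thus carry different groups, and so do the two ends of the nitrogen chain.

Now read across the arrow. Two bonds form. N8-C6 is a new bond between the methyl-bearing end of the chain and the acetyl-bearing carbon. N7-C3 is a new bond between the propyl-bearing end of the chain and the hydrogen-bearing carbon. N8-N9 drops to a single bond, and C6-C3 drops to a double bond.

The molecule on the right holds a ring of five atoms, running N7, N9, N8, C6, C3 and back to N7: three nitrogen atoms in a row and two carbon atoms joined by a double bond. The formal charges of the left side are gone there. Each group stays on its atom: propyl on N7, methyl on N9, methyl on N8, acetyl on C6, hydrogen on C3.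

At the saddle point, the reacting atoms form a ring of five atoms.

Energies are electronic, at B3LYP-D3(BJ)/def2-SVP in the gas phase, counted from the complex of the two partners; how far a bond has come means the share made of its change in Wiberg bond order between the path's two ends. The barrier comes to 7.0 kcal/mol, the reaction energy to -57.4 kcal/mol. The saddle point has N8-C6 at 2.73 Å (bond order 0.12) and N7-C3 at 1.92 Å (bond order 0.44). The 158 steps of its class, computed alike, have a median of 30% for how far the two forming bonds have come at the saddle point, and eight of ten lie between 28% and 32%; here it is 24% on the mean: this step lies under the lower end of that span. Cut in two at their median reaction energy, -51.5 kcal/mol, these steps stand so: the more downhill half has its saddle points at a median of 29%, the other half at 30%: within a point of each other: in this class the two halves do not part; this step is of the more downhill half. Over 87 classes computed alike the classes' saddle points lie at a median of 27% in the most downhill third of the classes, by their median reaction energies (-107.9 kcal/mol to -31.5 kcal/mol), of 39% in the middle third and of 51% in the third at the uphill end (-9.5 kcal/mol to +39.7 kcal/mol); this step's class, at -51.5 kcal/mol, stands in the first third; for related steps textbooks know this direction, the more downhill the earlier the saddle point, as the Hammond postulate. Within 2 points of the median of this step's class: there lie eight of ten or more of its steps, and so much a next step of the class has to allow for.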